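Notes to self on this one. The same two starting molecules go into both paths, `O=[C:8]=[C:7](Cl)Cl` and `CC[C:3]#[C:2]COC`, and the fork lies only in how they join. In the one with the chlorines, C8 is the carbonyl carbon and C7 carries both chlorines. In the alkyne, the triple bond joins C2 and C3: C2 carries the methoxymethyl group and C3 carries the ethyl group.

The heavier-group carbon to carbonyl carbon path is `O=[C:8]=[C:7](Cl)Cl.CC[C:3]#[C:2]COC>>CC[C:3]1=[C:2](COC)[C:8](=O)[C:7]1(Cl)Cl`. Its new bonds are C8-C2 and C7-C3. The lighter-group carbon to carbonyl carbon path is `O=[C:8]=[C:7](Cl)Cl.CC[C:3]#[C:2]COC>>CC[C:3]1=[C:2](COC)[C:7](Cl)(Cl)[C:8]1=O`. Its new bonds are C8-C3 and C7-C2. Two bonds form on each path, and each product holds a four-membered ring. On both paths C7-C8 drops to a single bond, and C2-C3 goes from triple to double as drawn.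

The two products are isomers, and the swap is easy to see once they are written out. In `CCC1=C(COC)C(=O)C1(Cl)Cl` the methoxymethyl group stands on the ring carbon next to the carbonyl carbon, and the ethyl group stands on the ring carbon next to the dichloro carbon. In `CCC1=C(COC)C(Cl)(Cl)C1=O` those two groups have changed places.

A convention for the bond and atom numbers below: by bond order is meant the Wiberg bond order in the IAO basis, by charge the IAO charge, at B3LYP-D3(BJ)/def2-SVP.

Open questions, to take in turn. How far has each new bond come at the saddle point? Within one path, which of the two new bonds has come further? How high is each barrier? Does anything on the two alkyne carbons set the paths apart?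

Take the branch that joins C2 to C8. The optimised saddle structure shows 2.86 Å for C7-C3 and 1.81 Å for C8-C2 at the transition state of the heavier-group carbon to carbonyl carbon path. Now the branch that joins C3 to C8. Here the calculation has 2.84 Å for C7-C2 and 1.78 Å for C8-C3 at the transition state of the lighter-group carbon to carbonyl carbon path. That makes two lengths per structure, one for each new bond, and each of these bonds is a plain single bond in the drawn product.

Next, the heights of these two saddle points. Before any energy, one convention: unless the sentence names something else, read every energy as electronic energy at ωB97M-V/def2-TZVP on geometries from B3LYP-D3(BJ)/def2-SVP in the gas phase and every barrier as measured from the separated molecules. Both branches start from one pair of molecules, and the barrier in electronic energy above the separated molecules at ωB97M-V/def2-TZVP//B3LYP-D3(BJ)/def2-SVP in the gas phase on the lighter-group carbon to carbonyl carbon path, 10.7 kcal/mol, and that on the heavier-group carbon to carbonyl carbon path, 10.0 kcal/mol, are about the same. Put as a gap, the barrier in electronic energy above the separated molecules at ωB97M-V/def2-TZVP//B3LYP-D3(BJ)/def2-SVP in the gas phase of the heavier-group carbon to carbonyl carbon path and that of the lighter-group carbon to carbonyl carbon path lie 0.7 kcal/mol apart, which counts as about the same. For the verdict, the heavier-group carbon to carbonyl carbon path and the lighter-group carbon to carbonyl carbon path lie too close to name a winner.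

Now the structures again, one question at a time. Which new bond has come further on each branch? C8-C2 is further along than C7-C3 at the transition state of the heavier-group carbon to carbonyl carbon path. C8-C3 is further along than C7-C2 at the transition state of the lighter-group carbon to carbonyl carbon path. And where do the saddle points stand along the paths? The transition state is early in both paths.

What about charges? On the two carbons of the other molecule, the two paths are about the same in the charge on C7 and the charge on C8, all at the transition state. The alkyne carbons are the place to look at next, branch by branch. With C2 joining C8, the calculation has a charge of -0.04 e on C2 at the transition state of the heavier-group carbon to carbonyl carbon path and a charge of 0.10 e on C3. With C3 joining C8, the optimised structure carries a charge of 0.06 e on C2 at the transition state of the lighter-group carbon to carbonyl carbon path and a charge of 0.02 e on C3.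

What about the far end of each path, the two isomeric products? The reaction energy in electronic energy between the separate, relaxed molecules of the two sides at ωB97M-V/def2-TZVP//B3LYP-D3(BJ)/def2-SVP in the gas phase on the lighter-group carbon to carbonyl carbon path, -59.3 kcal/mol, and that on the heavier-group carbon to carbonyl carbon path, -59.4 kcal/mol, are about the same. Taking the two barriers once more, the barrier in electronic energy above the separated molecules at B3LYP-D3(BJ)/def2-SVP in the gas phase on the lighter-group carbon to carbonyl carbon path, 4.3 kcal/mol, and that on the heavier-group carbon to carbonyl carbon path, 4.4 kcal/mol, are about the same.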